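The bonds to be made and broken in `O=[C:9]1[CH2:7][C@H:1](OC(F)(F)F)[CH2:4]1>>O=[C:9]=[CH2:7].FC(F)(F)O[CH:1]=[CH2:4]` go by the labels on its reacting atoms. C7-C1 breaks and C4-C9 breaks, and no bond forms between atoms that are apart in the reactant. C7-C9 rises to a double bond, and C1-C4 rises to a double bond. As drawn, from left to right, this step is a [2+2] cycloreversion of a cyclobutanone to a ketene and an alkene. The reactant, `O=[C:9]1[CH2:7][CH:1](OC(F)(F)F)[CH2:4]1`, holds one four-membered ring of carbon atoms, which runs from C9 through C7, C1 and C4 back to C9. C9 is the carbonyl carbon: it carries a double bond to an oxygen atom outside the ring and bears no hydrogen. C7 and C4 are both methylene groups, and each of them links C9 to C1. C1 is the one methine carbon of the ring, and it bears a single hydrogen and the trifluoromethoxy group, attached through that group's oxygen atom. The oxygen atom and the three fluorine atoms of this group take no part in the bonds that change. C7-C1 and C4-C9 share no atom, so the ring divides into two fragments of two carbon atoms each: C7 with C9, and C4 with C1. The carbonyl carbon stands in one fragment and the carbon with the substituent in the other. No ring remains in either product. In the ketene `[CH2:7]=[C:9]=O`, C9 now bears two double bonds, one to oxygen and one to C7, and C7 is a terminal methylene. In the alkene `[CH2:4]=[CH:1]OC(F)(F)F`, the new double bond joins C1, which bears the trifluoromethoxy group and one hydrogen, to C4, a terminal methylene. Both barriers count from the reactant at its lowest located minimum, at B3LYP-D3(BJ)/def2-SVP, with geometries and harmonic frequencies of that level, as an ideal gas at 298.15 K and 1 atm; in this class one molecule passes through the saddle point. The Gibbs free energy of activation is the electronic barrier plus the changes in zero-point energy and thermal enthalpy, plus the entropy term, which is minus the temperature times the change in entropy. A correction of -2.3 kcal/mol leads from 50.6 kcal/mol in electronic energy to 48.3 kcal/mol in free energy. One molecule keeps its translation and nearly all its rotation: the entropy term alone comes to -0.3 kcal/mol. 44 reactions counted for the class: a median correction of -1.9 kcal/mol, four in five between -2.7 kcal/mol and -1.4 kcal/mol; here it lies inside that range. A margin of 0.8 kcal/mol around the electronic barrier less 1.9 kcal/mol took in at least four in five of these reactions: keep it for a further reaction. 50.6 kcal/mol less 1.9 kcal/mol leaves 48.7 kcal/mol; computed: 48.3 kcal/mol; the gap, 0.4 kcal/mol, lies inside the margin.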